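Notes to self on the loss of carbon dioxide from `CN(C)C(=O)OC#N`. The forecaster could see the drawn structures, the list of changing bonds and the setting of the calculation. It could not see any energy, length or bond order. With labels the step is `C[N:4](C)[C:7](=O)[O:9][C:8]#N>>C[N:4](C)[C:8]#N.O=[C:7]=[O:9]`.

What the drawing says: in the reactant N4 carries two methyl groups and is bonded to the carbonyl carbon C7. C7 is bonded to O9, and O9 holds the cyano carbon C8. In the products C8 sits on N4, and C7 and O9 belong to carbon dioxide. So N4-C8 forms, O9-C8 breaks and N4-C7 breaks. The reacting atoms N4, C7, O9 and C8 form a ring of four atoms at the transition state.

Now the forecast. The forecaster reasoned that releasing carbon dioxide should give off plenty of energy. It thought the cyanamide product would profit from the nitrogen lone pair conjugating with the cyano group. The forecaster judged the reactant to be a high-energy species. The forecaster concluded that the transition state would be early.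

On the barrier, the forecaster argued that the small ring should cost energy. It reasoned that the lone pair on N4 would be tied up in conjugation with the carbonyl group, so that N4 would have to pyramidalise and twist before the pair could point at C8. On the other side, the forecaster thought C8 should be strongly electrophilic. It pictured the in-plane antibonding orbital of the cyano group taking up the lone pair, so that the shift would look like addition and elimination at C8. The forecaster expected this to be easier than a four-centre shift of a saturated carbon. Weighing both sides, it expected a barrier of middling height.

On geometry, the forecaster expected the new N4-C8 contact to be still long. It guessed that O9-C8 would be noticeably stretched against its reactant value.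

Bond orders (Wiberg, IAO basis) and IAO charges are ours, at B3LYP-D3(BJ)/def2-SVP on the geometries of the RGD1 data set. The saddle point and the energies are that set's own: electronic energies at B3LYP-D3/TZVP in the gas phase, each side as the set optimised it, each molecule on its own. The set assigned the saddle point to this reaction with a trained classifier, and it reports no path followed from it at a DFT level.

Geometry comes before energies in these notes. For the new bond the optimised saddle point has an N4-C8 distance of 1.64 Å at the transition state. On that distance: the forecast of 1.90 Å for N4-C8 came out 0.26 Å too long. The bond from the cyano carbon to oxygen comes next, with an O9-C8 distance of 1.55 Å. The forecast of 1.65 Å for O9-C8 came out 0.10 Å too long, which counts as a hit. The third ring bond shows an N4-C7 distance of 1.51 Å.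

Next the bond orders, which say how much of each bond is there. The Wiberg analysis finds a bond order of 0.62 for N4-C8 and a bond order of 0.68 for O9-C8. For the two breaking bonds side by side: the bond order of O9-C8 at the transition state, 0.68, is smaller than that of N4-C7, 0.82. The bond that stays inside carbon dioxide has a bond order of 1.19 for C7-O9 at the transition state.

As shares of the change between reactant and products: N4-C8 has made 52% of its change in bond order, O9-C8 has made 38% of its change in bond order, and N4-C7 has made 31% of its change in bond order. Averaged, the three forming and breaking bonds have made 40% of their change in bond order on average. How evenly the bonds share the change is captured by a synchronicity of 0.86 at the transition state. Where that places the saddle point: the blind forecast that the transition state would be early does not hold: the saddle point is central.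

Energies to finish. The balance of the step is a reaction energy that comes to -16.8 kcal/mol. The back reaction faces a reverse barrier of 58.7 kcal/mol above the separate products. In the forward direction the data set has a barrier of 41.9 kcal/mol above the reactant. As for the height, the blind forecast of 35.0 kcal/mol for the barrier came out 6.9 kcal/mol too low.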